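`Brc1ccc([C:3]#[N+:5][N-:7][C:1](c2ccccc2)=[O:4])cc1`

One bond has to be made, C3-O4, and none has to be broken outright, while C3-N5, C1-O4 and N7-C1 change their order in the reaction `Brc1ccc([C:3]#[N+:5][N-:7][C:1](c2ccccc2)=[O:4])cc1>>Brc1ccc(-[c:3]2[o:4][c:1](-c3ccccc3)[n:7][n:5]2)cc1`. As drawn, from left to right, this step is a ring closure of an N-acyl nitrile imine to a 1,3,4-oxadiazole. The reactant is a neutral molecule built on an open chain of five atoms, running C3, N5, N7, C1, O4. C3 carries a para-bromophenyl group, with the bromine on the benzene ring opposite the point of attachment, and it is joined to N5 by a triple bond. N5 bears a formal positive charge and N7 a formal negative charge. Neither nitrogen carries a hydrogen atom or a substituent outside the chain. N7 is joined by a single bond to C1, a carbonyl carbon that also carries an unsubstituted phenyl group and is double-bonded to O4. O4 is terminal, with C1 as its one neighbour. The two ends of the chain, C3 and O4, are separated by three atoms, N5, N7 and C1. C3-O4 forms between them and closes the chain. C3-N5 gives up its triple bond and becomes a ring bond. C1-O4 drops to a single bond, and N7-C1 gains double-bond character. The nitrogen-nitrogen bond stays in place, no hydrogen atom moves, and both formal charges are gone. New in the product is a five-membered ring in which O4 bridges C3 and C1, with C3 bearing the para-bromophenyl group, C1 the phenyl group, and the two adjacent nitrogens bearing nothing beyond their ring bonds. Counted from the reactant at its lowest located minimum: electronic energies, gas phase, geometries from B3LYP-D3(BJ)/def2-SVP throughout. This step's barrier is 7.5 kcal/mol at B3LYP/def2-SVP and 6.3 kcal/mol at B3LYP-D3(BJ)/def2-SVP: it moves by -1.2 kcal/mol. Over 44 steps of the class, computed alike, that change has a median of -1.2 kcal/mol; its middle eight tenths run from -1.3 kcal/mol to -0.9 kcal/mol: this step lies inside that span. What to allow for on a next step of this class computed alike: 0.3 kcal/mol around the barrier at B3LYP/def2-SVP with the class's median added, as in eight of ten or more of these steps. For this step too the sum came within the allowance: 6.3 kcal/mol, 0.0 kcal/mol from its barrier at B3LYP-D3(BJ)/def2-SVP.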